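`C=[C:8]=[N+:1](C)/[C-:7]=C/C`

Three atoms carry the whole change: N1, C7 and C8, which at the saddle point make up a ring of three reacting atoms. In the reactant `C=[C:8]=[N+:1](C)/[C-:7]=C/C` the positively charged N1 stands between them. It is drawn with a double bond to C8, which goes on to a terminal methylene carbon, and with a single bond to C7, the carbon that bears the negative formal charge and is itself double-bonded into a propenyl chain. N1 also holds a methyl group.

What has to happen? C7 and C8 are both attached to N1 and have no link to each other. In the product `C=[C:8]1/[C:7](=C/C)[N:1]1C` the new bond C7-C8 closes, so the molecule as drawn now holds a small ring made of nitrogen and two carbons. Both formal charges are gone, and each ring carbon keeps a double bond that leads out of the ring. N1-C8 drops to a single bond.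

How high is the saddle point for this closure, and from where is it counted? Here the convention comes in: barriers are counted from the minimum at the reactant end of the path; unless something else is named they are given in electronic energy, in the gas phase, at B3LYP-D3(BJ)/def2-SVP. The structures of the saddle point and of the minima beside it were optimised at that level. For the closure the calculation finds a barrier in electronic energy above the minimum at the reactant end of the path at B3LYP-D3(BJ)/def2-SVP in the gas phase that comes to 17.2 kcal/mol. The other end of the path lies at a reaction energy in electronic energy between the minima at the two ends of the path at B3LYP-D3(BJ)/def2-SVP in the gas phase that comes to -39.4 kcal/mol.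

What does the same method without its dispersion term say on these structures? A single point yields a barrier in electronic energy above the minimum at the reactant end of the path at B3LYP/def2-SVP//B3LYP-D3(BJ)/def2-SVP in the gas phase that comes to 17.5 kcal/mol. As for the difference, set against B3LYP-D3(BJ)/def2-SVP, B3LYP/def2-SVP//B3LYP-D3(BJ)/def2-SVP moves the barrier, counted from the minimum at the reactant end of the path, by 0.3 kcal/mol, which counts as about the same, both in electronic energy in the gas phase. The ring product then comes with a reaction energy in electronic energy between the minima at the two ends of the path at B3LYP/def2-SVP//B3LYP-D3(BJ)/def2-SVP in the gas phase that comes to -39.1 kcal/mol.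

What does the next level, with another basis set as well, make of the closure? The computed result is a barrier in electronic energy above the minimum at the reactant end of the path at M06-2X/def2-TZVP//B3LYP-D3(BJ)/def2-SVP in the gas phase that comes to 16.3 kcal/mol. In the comparison, set against B3LYP-D3(BJ)/def2-SVP, M06-2X/def2-TZVP//B3LYP-D3(BJ)/def2-SVP moves the barrier, counted from the minimum at the reactant end of the path, by 0.9 kcal/mol, which counts as about the same, both in electronic energy in the gas phase. Between the two minima this level has a reaction energy in electronic energy between the minima at the two ends of the path at M06-2X/def2-TZVP//B3LYP-D3(BJ)/def2-SVP in the gas phase that comes to -45.2 kcal/mol.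

One level remains, with the basis set of the one just named. How does it place the saddle point and the product? For the product it has a reaction energy in electronic energy between the minima at the two ends of the path at ωB97M-V/def2-TZVP//B3LYP-D3(BJ)/def2-SVP in the gas phase that comes to -44.3 kcal/mol. For the saddle point it has a barrier in electronic energy above the minimum at the reactant end of the path at ωB97M-V/def2-TZVP//B3LYP-D3(BJ)/def2-SVP in the gas phase that comes to 18.4 kcal/mol. On the shift, set against B3LYP-D3(BJ)/def2-SVP, ωB97M-V/def2-TZVP//B3LYP-D3(BJ)/def2-SVP raises the barrier, counted from the minimum at the reactant end of the path, by 1.1 kcal/mol, both in electronic energy in the gas phase.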